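The forecaster had before it only the drawn structures, the list of bonds that change, and the method to be applied; no length, bond order or energy of the calculation was available to it. What the drawing shows is a five-membered ring, `C[N:3]1[O:6][N:8]=[C:7](N)[CH2:2]1`, in which the methyl-bearing N3 is bonded to the methylene carbon C2 and to O6, while C7 carries the amino group and is doubly bonded to N8. The step takes the ring apart into two molecules, `[NH2+]=[C-:7][N:8]=[O:6]` and `C[N:3]=[CH2:2]`. For that, C2-C7 breaks and N3-O6 breaks, and C2-N3 rises to a double bond; as drawn, O6-N8 and the bond from C7 to the amino nitrogen also rise to double bonds, and C7-N8 drops to a single bond. The five reacting atoms are the ring atoms themselves.

From these structures the forecaster reasoned that both ring bonds would be cleaved in one pericyclic event. It reasoned that the fragmentation should cost energy because two sigma bonds would be traded for pi bonds. On that ground the forecaster expected a transition state lying toward the product side. The forecaster thought that the amino group on C7 would delocalize into the developing fragment and so reduce the cost of forming it. It reasoned that the methyl group on N3 should give some stabilization to the forming imine. The barrier was therefore expected to come out below what the bare bond trade would suggest. On the geometry, the forecaster judged the bond from N3 to O6 to be the weaker and more polar of the two. It expected that bond to stand at the shorter absolute distance at the saddle point, and it expected the carbon-carbon separation to be the longer one.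

The discussion of the calculation can begin with the geometry. In the optimised ring the carbon-carbon bond appears with a C2-C7 distance of 1.52 Å at the reactant end of the path, and the saddle point has a C2-C7 distance of 2.02 Å at the transition state. On this separation, the forecast of 2.15 Å for C2-C7 came out 0.13 Å too long, which counts as a hit. The second ring bond starts from an N3-O6 distance of 1.45 Å at the reactant end of the path, and the located saddle point shows an N3-O6 distance of 2.26 Å at the transition state. The forecast of 1.95 Å for N3-O6 came out 0.31 Å too short. The guess that N3-O6 would be shorter than C2-C7 at the saddle point did not hold. The stationary point is characterised by a single imaginary frequency of 401i cm-1, and within that mode C2-C7 makes up 77% of the stretching of the two breaking bonds in the imaginary mode.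

How far the bonding has changed is a separate question from distance, and it needs a convention: the charges are IAO charges and the bond orders are of Wiberg's kind, in the IAO basis, at B3LYP-D3(BJ)/def2-SVP. By this measure, C2-C7 has made 60% of its change in bond order at the transition state, and N3-O6 has made 74% of its change in bond order. The direct comparison of the remaining bonding is that the bond order of N3-O6 at the transition state, 0.24, is smaller than that of C2-C7, 0.39. The bonds that stay in the fragments are described by C2-N3 with a bond order of 1.61 at the transition state and O6-N8 with a bond order of 1.43. The analysis also assigns a synchronicity of 0.89 at the transition state, and the path has a single stage. For the pair, on average the two breaking bonds stand at 67% of their change in bond order at the transition state. Regarding the place of the saddle point along the path, the blind forecast that the transition state would be late holds: the transition state is late.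

The energies remain, and they too rest on a stated convention: the level is ωB97M-V/def2-TZVP//B3LYP-D3(BJ)/def2-SVP in the gas phase and the energies are given in electronic energy, unless something else is named; a barrier is counted from the minimum at the reactant end of the path. The fragmentation comes with a 21.3 kcal/mol reaction energy in electronic energy between the minima at the two ends of the path at ωB97M-V/def2-TZVP//B3LYP-D3(BJ)/def2-SVP in the gas phase. The height of the saddle point depends on the functional applied to the fixed geometries. One single-point treatment yields a 44.6 kcal/mol barrier in electronic energy above the minimum at the reactant end of the path at M06-2X/def2-TZVP//B3LYP-D3(BJ)/def2-SVP in the gas phase, whereas the method of the geometry optimisation itself has a 32.3 kcal/mol barrier in electronic energy above the minimum at the reactant end of the path at B3LYP-D3(BJ)/def2-SVP in the gas phase. The reference treatment of this discussion arrives at a 45.3 kcal/mol barrier in electronic energy above the minimum at the reactant end of the path at ωB97M-V/def2-TZVP//B3LYP-D3(BJ)/def2-SVP in the gas phase. Against that figure, the blind forecast of 37.0 kcal/mol for the barrier in electronic energy above the minimum at the reactant end of the path at ωB97M-V/def2-TZVP//B3LYP-D3(BJ)/def2-SVP in the gas phase came out 8.3 kcal/mol too low.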